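Start where the forecaster stood. It could see the structures and the list of bonds that change. It could not see how high the step is, or where the proton sits at the saddle point. You get the same view, so here is the step as drawn: `[C@H]1(CC[C@]2(O[C@H]2C1)/[CH:6]=[N:1]/c1ccc(F)cc1)C(=C)C.O1C[CH:3]=[C:7](CC1)[N:8]1CCC[C@H]1[C:9](=O)[OH:2]>>c1c([NH:1][C@H:6]([C@]23CC[C@@H](C(=C)C)C[C@@H]3O2)[C@H:3]2COCC/[C:7]2=[N+:8]2\CCC[C@H]2[C:9]([O-:2])=O)ccc(F)c1`

In kind, the step is an addition of a proline enamine to an imine.

What can you read off that drawing? Take the left side. In the substrate, C6 is double-bonded to N1, and N1 carries a para-fluorophenyl ring. C6 stands on a carbon of a three-membered ring that holds one oxygen. In the pyranone proline enamine, C3 is double-bonded to C7, and C7 carries N8. The ring of N8 bears a carboxylic acid, with H2 on O2.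

Now the right side. Two bonds form, C6-C3 and N1-H2, and one breaks, H2-O2. C7-C3 becomes single, N8-C7 turns into a double bond, and C6-N1 falls to a single bond. The product is drawn with a positive charge on N8 and a negative charge on O2.

What would you conclude from that view alone? The forecaster reasoned that C3 would attack C6 while the acid would pass H2 to N1. It reasoned that charge separation would be costly here, so H2 would have to move largely in step with the formation of C6-C3. The forecaster thought that N1 would become very basic as C6 rehybridised. The forecaster expected H2 to sit near the centre between O2 and N1, slightly closer to N1.

And how high should the barrier be? The forecaster reasoned that contact between the acid and the imine would offset much of the distortion. It reasoned that joining two molecules into one ordered assembly would add an entropy penalty. The forecaster concluded that the free energy barrier would come from those two terms.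

Time to open the calculation. Gas-phase free energy (298 K and 1 atm, Grimme's treatment of low modes) is meant, counted from the isolated molecules, except where stated. Behind both energies and geometries stands OrbMol v2, a neural network potential.

How high is the step? The calculation finds a barrier of 20.1 kcal/mol. The blind guess of 22.0 kcal/mol for the barrier lies 1.9 kcal/mol over the calculated value. Set the two sides of the reaction beside each other and you get a reaction energy of 3.4 kcal/mol, between the separate, relaxed molecules of the two sides. The path was traced from one starting conformer.

Next, the geometry. Look at the carbon skeleton, where you find a C6-C3 distance of 2.37 Å at the saddle; the product has C6-C3 at 1.57 Å in the path's last minimum.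

Bond orders are Wiberg's, from GFN2-xTB. With that in hand, how far have the bonds around the carbons changed? The saddle point carries a bond order of 0.22 for C6-C3 at the saddle, a bond order of 1.51 for C7-C3 and a bond order of 1.28 for N8-C7. The imine and the acid show a bond order of 1.48 for C6-N1 and a bond order of 1.35 for O2-C9. For the proton you have a bond order of 0.65 for N1-H2 and a bond order of 0.22 for H2-O2. So the transfer of H2 runs ahead of the formation of C6-C3, whereas the forecaster expected the two to go largely in step.

Now the lengths around H2. On the nitrogen side, the product has an N1-H2 distance of 1.03 Å at the path's product end, and the saddle point shows N1-H2 at 1.12 Å in the transition state. The forecast of 1.24 Å for N1-H2 is 0.12 Å longer than the calculated value. On the oxygen side, the reactant has H2-O2 of length 0.98 Å in the path's first minimum, and the saddle point shows H2-O2 of length 1.40 Å in the transition state. The guess of 1.28 Å for H2-O2 is 0.12 Å shorter than the calculated value. The potential approximates ωB97M-V/def2-TZVPD. To agree with DFT on like steps, the energy of the saddle point was lowered by three tenths of a kcal/mol.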